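What sits on the reacting atoms? In the reactant `CC(C)[N:3]([CH:6]=[O:5])[Si:4](C)(C)C`, N3 carries three groups: an isopropyl group, a trimethylsilyl group through Si4, and a formyl group through C6. Si4 bears three methyl groups besides N3. C6 bears one hydrogen, and O5 stands on C6 as a carbonyl oxygen with no other neighbour. The molecule is a formamide with silicon on its nitrogen, and it holds no ring.

What happens to these atoms? The reaction as drawn is `CC(C)[N:3]([CH:6]=[O:5])[Si:4](C)(C)C>>CC(C)/[N:3]=[CH:6]/[O:5][Si:4](C)(C)C`. As drawn, from left to right, this step is a 1,3-shift of a silyl group from nitrogen to oxygen.

Which bonds change? At silicon, one bond breaks and one forms: Si4-N3 breaks, and Si4-O5 is the new bond. Along the nitrogen, carbon and oxygen atoms, N3-C6 rises to a double bond and C6-O5 drops to a single bond. All four changes belong to this one step. One molecule enters it and one molecule leaves it, and the atoms are the same on both sides, so reactant and product are isomers.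

What stays in place? The isopropyl group stays on N3, the three methyl groups stay on Si4, and the hydrogen stays on C6. No bond to hydrogen changes.

What is new in the product? In `CC(C)/[N:3]=[CH:6]/[O:5][Si:4](C)(C)C`, N3 is an imine nitrogen with the isopropyl group as its one substituent beyond the double bond, and O5 is a bridge between C6 and the silicon of the trimethylsilyl group.

Electronic energies in the gas phase, barriers from the reactant at its lowest located minimum; both levels on geometries from B3LYP-D3(BJ)/def2-SVP. At B3LYP/def2-SVP this step's barrier is 18.9 kcal/mol, at B3LYP-D3(BJ)/def2-SVP 19.5 kcal/mol: a move by +0.6 kcal/mol. Its class, 137 steps computed alike, has a median of +1.0 kcal/mol for that change, with eight of ten from +0.6 kcal/mol to +1.5 kcal/mol: this step lies at the lower edge of that span. Add the class's median to a barrier at B3LYP/def2-SVP: in eight of ten or more of these steps the sum lay within 0.5 kcal/mol of the barrier at B3LYP-D3(BJ)/def2-SVP; on a next step of the class allow for as much. On this step itself 18.9 kcal/mol with the median added gives 19.9 kcal/mol, 0.4 kcal/mol from the 19.5 kcal/mol at B3LYP-D3(BJ)/def2-SVP: within that allowance; with nothing added the two barriers lie 0.6 kcal/mol apart; this step is one of the 137 steps counted.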